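Which groups sit on the reacting atoms of `O=[C:4]1[CH:5]=[C:3](C(F)(F)F)[C@@H:8]1c1ccoc1>>O=[C:4]=[CH:5]/[C:3](C(F)(F)F)=[CH:8]/c1ccoc1`? C3 carries a trifluoromethyl group, C8 carries a furan ring and one hydrogen, C5 carries one hydrogen, and C4 carries the oxygen of a carbonyl group.

The step drawn here, read from left to right, is an electrocyclic ring opening of a cyclobutenone to a vinylketene.

What is the molecule on the left? It is a four-membered ring of carbon atoms, C4, C5, C3 and C8 in that order. A single bond joins C4 and C8. A double bond joins C5 and C3. C8 is the one stereocentre of the ring as drawn.

What stands on the right? It is an open chain that runs from the oxygen through C4, C5 and C3 to C8, with the furan ring at its end. C4 is double-bonded to the oxygen and to C5, the ketene unit of the chain. Another double bond joins C3 and C8, and C8 is a stereocentre no longer.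

Which bonds change between the two sides? C4-C8 breaks, and the four-membered ring is gone with it. No pair of atoms that stands apart on the left is bonded on the right. C4-C5 rises to a double bond. C3-C8 rises to a double bond. C5-C3 drops to a single bond.

The geometries come from B3LYP-D3(BJ)/def2-SVP and stay the same at both levels; the comparison is of electronic energies in the gas phase; each reaction energy is taken between the minima at the two ends of the path. For this step the calculation gives a reaction energy of -7.0 kcal/mol at B3LYP-D3(BJ)/def2-SVP and of -3.0 kcal/mol at ωB97M-V/def2-TZVP; that is a shift of +4.0 kcal/mol. Among the 127 steps counted for this class, the median shift is +3.3 kcal/mol and eight of ten fall between +1.9 kcal/mol and +5.0 kcal/mol; this step is among those counted and lies inside that span. For a further step of this class, the estimate of the reaction energy at ωB97M-V/def2-TZVP is the value at B3LYP-D3(BJ)/def2-SVP plus 3.3 kcal/mol, give or take 1.7 kcal/mol (how far that span reaches from its median); it is the shift's spread that the margin measures: how near either level comes to the true value is another matter. On this step: -7.0 kcal/mol plus 3.3 kcal/mol gives -3.7 kcal/mol, against -3.0 kcal/mol at ωB97M-V/def2-TZVP, 0.7 kcal/mol away, inside the margin.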